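The forecaster had the drawn structures and the bonds that change, and you have the same view: `c1(ccc(cc1)Br)CS/[CH:4]=[C:1](\c1c2ccccc2[nH]c1)[O:9][CH2:3][CH:5]=[CH2:8]>>c1cccc2c1[nH]cc2[C:1](=[O:9])[C@@H:4](SCc1ccc(Br)cc1)[CH2:8][CH:5]=[CH2:3]`. Energies and lengths from the calculation stayed hidden from it. In kind, the step is the Claisen rearrangement of an allyl enol ether.

Read the drawing with me. In the reactant, C4 carries the sulfur and is double-bonded to C1. C1 carries the indole ring and O9, and O9 carries the allyl chain at C3, with C5 and C8 beyond it. Between the two drawings, C8-C4 forms and C3-O9 breaks. O9-C1 rises to a double bond and C1-C4 turns into a single bond. C5-C3 turns into a double bond and C8-C5 falls to a single bond.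

So how large is the barrier, from the structures alone? The forecaster reasoned from an unsubstituted parent and then weighed the substituents. It argued that the indolyl ring on C1 should stabilise a polarised transition state. It judged that lost conjugation and twisting should offset part of that gain. The forecaster expected the sulfur on C4 to make that carbon more nucleophilic (a mistake, since the sulfur's π donation goes to the far carbon, C1) and to give a further reduction. The forecaster concluded that the barrier would sit below the parent's value.

And the transition state? The forecaster pictured it as loose and dissociative. The forecaster reasoned that the strong carbonyl of the product would favour an early transition state, with bond breaking ahead of bond making. The donor substituents should stretch C3-O9 beyond its length in the parent. C8-C4 should remain the longer of the two, since bond formation would be behind cleavage.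

Now open the calculation. The origin of both energies and geometries is a neural network potential named OrbMol v2. From here on, barriers count from the minimum at the start of the path, as gas-phase electronic energy.

Take the height of the step. The computation yields a barrier that comes to 30.5 kcal/mol. The blind forecast of 24.0 kcal/mol for the barrier turned out 6.5 kcal/mol too low. The path began from a single starting conformer.

What about the two sides of the reaction? You can set beside that a reaction energy of -19.3 kcal/mol between the minima at either end.

Next, look at the bonds themselves. GFN2-xTB yielded the bond orders, of Wiberg's kind. The saddle point has C8-C4 with a bond order of 0.33 at the saddle point and C3-O9 with a bond order of 0.45. Around these two, you find C1-C4 with a bond order of 1.36 and O9-C1 with a bond order of 1.34. The allyl chain shows C5-C3 with a bond order of 1.37 and C8-C5 with a bond order of 1.53.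

Where do the atoms actually stand? Take the bond that breaks. The reactant has C3-O9 measuring 1.43 Å at the reactant end, and the saddle point has C3-O9 measuring 1.89 Å at the saddle point. The guess of 2.05 Å for C3-O9 came out 0.16 Å too long.

Now take the bond that forms. The product has C8-C4 of length 1.54 Å at the end of the path, and the saddle point has a C8-C4 separation of 2.21 Å in the transition structure. The forecast of 2.40 Å for C8-C4 turned out 0.19 Å too long. The potential aims to copy ωB97M-V/def2-TZVPD. The energy of the saddle point was lowered by three tenths of a kcal/mol, to agree with DFT on steps of this kind.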